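What could the forecaster see? The drawn structures, the bonds that change, and the question. It saw no number of the calculation. I start where it started.

The reactant is `C[CH:4]([CH3:6])[CH2:2][N:1](N)[N:10]=[O:3]`. An isobutyl group hangs on N1 through C2. N1 also carries an amino group and the nitroso group, N10 and O3. The products are `[CH2-:2]/[N+:1](N)=[N:10]\[OH:3]` and `[CH2:6]=[CH:4]C`. So I can read the changes straight off. O3-H6 forms. C4-C2 breaks. C6-H6 breaks. The reacting atoms close a ring of seven atoms: H6, C6, C4, C2, N1, N10, O3. One fragment leaves as propene. The other is drawn with a negative formal charge on C2 and a positive one on N1.

Now the forecaster's reasoning. The forecaster reasoned that the charge-separated fragment would put the product side high in energy. It reasoned that a high-lying product should make the transition state look like the product. The hydrogen should then be past the midpoint of its transfer. The forecaster judged the nitroso oxygen to be a weak base, and it thought that the hydrogen shift would be demanding. It expected ordinary fragmentations of this type to set the baseline for the barrier, and it expected the charge separation to push the value above that baseline. For the hydrogen it expected a carbon-hydrogen bond stretched beyond a normal bond and an oxygen-hydrogen bond already short.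

I commit to the geometry before any energy. The calculation starts from C6-H6 measuring 1.10 Å at the reactant end of the path and C4-C2 measuring 1.54 Å. At the saddle point the calculation gives O3-H6 at 1.12 Å and C4-C2 at 2.20 Å and C6-H6 at 1.54 Å at the transition state. The mode that carries the system across has a single imaginary frequency of 1110i cm-1. What moves in that mode? C6-H6 makes up 55% of the stretching of the three forming and breaking bonds in the imaginary mode, and O3-H6 makes up 42% of the stretching of the three forming and breaking bonds in the imaginary mode.

Next I ask how far the bonds have gone. A convention comes with that: the bond orders are of Wiberg's kind, in the IAO basis and the charges are IAO charges, at B3LYP-D3(BJ)/def2-SVP. By the calculation, on average the three forming and breaking bonds stand at 68% of their change in bond order at the transition state. On the two bonds to hydrogen, at the transition state, C6-H6 and O3-H6 are about equally far along. The calculation also gives a synchronicity of 0.95 at the transition state, and the path runs in one stage.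

Where does the charge go? On C2 the calculation gives a charge of -0.16 e on C2 at the reactant end of the path and a charge of -0.37 e on C2 at the transition state.

Now the energy. For what comes next, the level is ωB97M-V/def2-TZVP//B3LYP-D3(BJ)/def2-SVP in the gas phase and the energies are given in electronic energy, unless something else is named; a barrier is counted from the minimum at the reactant end of the path. The calculation gives a barrier of 91.0 kcal/mol in electronic energy above the minimum at the reactant end of the path at ωB97M-V/def2-TZVP//B3LYP-D3(BJ)/def2-SVP in the gas phase. The two ends of the path are separated by a reaction energy of 52.5 kcal/mol in electronic energy between the minima at the two ends of the path at ωB97M-V/def2-TZVP//B3LYP-D3(BJ)/def2-SVP in the gas phase.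

Now item by item. On the position of the saddle point: the blind forecast that the transition state would be late holds: the saddle point is late. On the new bond to oxygen: the blind forecast of 1.22 Å for O3-H6 at the transition state came out 0.10 Å too long, which counts as a hit. On the bond from carbon to hydrogen: the forecast of 1.35 Å for C6-H6 came out 0.19 Å too short. On the height of the climb: the blind forecast of 58.0 kcal/mol for the barrier in electronic energy above the minimum at the reactant end of the path at ωB97M-V/def2-TZVP//B3LYP-D3(BJ)/def2-SVP in the gas phase came out 33.0 kcal/mol too low.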